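Take the first drawing, case A: `O=[N+]([O-])c1cc[c:1](Cl)[c:3](-[c:7]2[s:4]c([S-])n[n+:6]2[C:8](=O)c2ccc(Nc3nc(-c4ccccc4)nc4ccccc34)cc2)[cH:5]1`. Begin at the phenyl group on the far end, pass through the quinazoline and its amine bridge into a benzene ring, and cross that ring to the carbonyl carbon C8. C8 sits on N6 of a thiadiazole ring, and one step round from N6 you reach C7, which is bonded to C3 of a second benzene ring carrying a nitro group. Now the second drawing, case B: `CCN(CC)c1ccc(N[C:16](=O)[c:13]2c(C)o[n:11][c:15]2-[c:12]2[c:9]([Cl:10])c([N+](=O)[O-])cc[c:14]2Cl)cc1`. Here you begin at the diethylamino group, cross a benzene ring, go through the amide nitrogen to the carbonyl carbon C16, and land on C13 of an isoxazole ring. Beside C13 lies C15, bonded to C12 of a benzene ring that also carries a nitro group. Each shows a turn around the bond that joins two aromatic rings, through the flat form. In both drawings a five-membered ring meets a benzene ring at the moving bond. Both geometries and energies are those of OrbMol v2, a neural network potential. What sits around each axis? Around C7-C3 of case A, N6 bears an acyl carbon, S4 is bare, C1 bears a chlorine and C5 bears a hydrogen. Around C15-C12 of case B, C14 bears a chlorine, C9 bears a chlorine, C13 bears an acyl carbon and N11 is bare. Set them side by side: each has an acyl carbon and a bare ring atom on the five-membered side, and a chlorine on the benzene side. They differ in the remaining benzene neighbour, and in the ring atoms themselves, with nitrogen and sulfur in case A, carbon and nitrogen in case B.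

Which way does case A go over the top? At the transition state N6 of case A faces C5 and S4 faces C1. Where N6 of case A passes C5, C8···H5 closes to 2.14 Å in the transition state. At the saddle point the twist about C7-C3 of case A comes to 2°; it is about 65° at the start and about 60° at the end. C8-N6 of case A turns as well on the way. Energies are gas-phase electronic energy, counted from the first minimum. You find a 7.2 kcal/mol barrier for case A. One starting conformer of each molecule was followed. End minus start of case A is 0.5 kcal/mol, too little to call one the lower. The potential mimics ωB97M-V with def2-TZVPD.

And the other molecule? In the flat form of case B C13 lines up with C9, and N11 with C14. Where C13 of case B passes C9, C16···Cl10 closes to 2.77 Å in the transition state. The twist about C15-C12 of case B moves from about 70° through 5° at the saddle point to about 80°. A turn about C16-C13 of case B comes with the motion. Here the path crosses a 20.1 kcal/mol barrier for case B. A single way over the top was found for each molecule, and others may exist. Counted from the start, the final form of case B is 1.9 kcal/mol higher. How do the two tops compare? The barrier of case B is 12.9 kcal/mol higher than that of case A. Keep the quinazoline of case A and the diethylamino group of case B in view as you read that figure. These molecules differ in more than the groups next to the axis.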